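`c1ccc(-[n:5]2[n:7][n:9][c:4](-c3cccnc3)[n:1]2)cc1`

Notes to self, substituents come first: a phenyl ring sits on N5 and a pyridine ring sits on C4 of the five-membered ring in `c1ccc(-n2nnc(-c3cccnc3)n2)cc1`. The whole step as drawn: `c1ccc(-[n:5]2[n:7][n:9][c:4](-c3cccnc3)[n:1]2)cc1>>c1ccc([N-:5][N+:1]#[C:4]c2cccnc2)cc1.[N:7]#[N:9]`. The step drawn here, read from left to right, is a loss of dinitrogen from a 2-substituted tetrazole to a nitrile imine.

Reactant side. The ring holds four nitrogens and one carbon, running N5, N7, N9, C4, N1 and back to N5. The pyridine ring is joined to C4 through a ring carbon that has one further carbon between it and the pyridine nitrogen. N5 has N7 and N1 as ring neighbours, and C4 has N9 and N1. N1, N7 and N9 carry no substituent.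

Product side, two molecules. One is `[N:7]#[N:9]`, dinitrogen, made up of N7 and N9 alone, with N7-N9 drawn as a triple bond. The other is `[C:4](#[N+:1][N-:5]c1ccccc1)c1cccnc1`, an open chain that runs phenyl ring, N5, N1, C4, pyridine ring. In it N5 carries a formal negative charge and N1 a formal positive charge, and C4-N1 is drawn as a triple bond.

Now the bonds that go. C4-N9 breaks, which takes N9 off the ring carbon. N5-N7 breaks, which takes N7 off the nitrogen with the phenyl ring. With these two bonds gone, the ring is open and N7 and N9 stand as a molecule of their own. The drawing shows no connection between two atoms that were apart in the reactant.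

Electronic energies in the gas phase are used throughout; each reaction energy is taken between the separate, relaxed molecules of the two sides; one set of geometries, optimised at B3LYP-D3(BJ)/def2-SVP, serves both levels. This step's reaction energy is 21.9 kcal/mol at B3LYP-D3(BJ)/def2-SVP and 15.0 kcal/mol at B3LYP-D3(BJ)/def2-TZVP; the shift is -6.9 kcal/mol. Over 274 counted steps of this class, the median shift is -7.1 kcal/mol and eight of ten fall between -7.6 kcal/mol and -6.4 kcal/mol; among those counted, this step lies inside that span. For a further step of this class, the class's rule gives that step's reaction energy at B3LYP-D3(BJ)/def2-TZVP as the one at B3LYP-D3(BJ)/def2-SVP less 7.1 kcal/mol, give or take 0.7 kcal/mol, that span's farthest reach from its median; such a margin covers the move from one level to the other and says nothing of the error left at the second. Worked on this step, 21.9 kcal/mol less 7.1 kcal/mol makes 14.8 kcal/mol, where B3LYP-D3(BJ)/def2-TZVP gives 15.0 kcal/mol; the difference, 0.2 kcal/mol, is inside the margin.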